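`COC(=O)[N+:3](=[O:1])[O-:7].C[CH:5]=[CH2:2]`

Two new bonds have to be made: O1-C2 and O7-C5. O1 and O7 both sit on N3 of `COC(=O)[N+:3](=[O:1])[O-:7]`, and C2 and C5 are the two ends of the double bond in `[CH2:2]=[CH:5]C`. In the same step O1-N3 drops to a single bond and C2-C5 drops to a single bond. The product `COC(=O)[N:3]1[O:1][CH2:2][C@@H:5](C)[O:7]1` carries a ring of five atoms, N3, O1, C2, C5 and O7, with the ester group on N3 and the methyl group on C5.

At the saddle point of this step the reacting atoms form a ring of five atoms, and the shape is exo. How high does that saddle point lie? And is there one number for it, or several, each correct on its own terms?

Any such number needs its terms stated: unless something else is named, an energy here is an electronic energy at ωB97M-V/def2-TZVP on geometries from B3LYP-D3(BJ)/def2-SVP in the gas phase, and a barrier is counted from the separated molecules. For this step the calculation gives a barrier of 22.0 kcal/mol in electronic energy above the separated molecules at ωB97M-V/def2-TZVP//B3LYP-D3(BJ)/def2-SVP in the gas phase.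

What happens to that figure once the molecules vibrate? Zero-point energy is the energy of vibration that a molecule keeps even in its ground state. With this term included, the step has a barrier of 23.4 kcal/mol in electronic energy with zero-point energy above the separated molecules at ωB97M-V/def2-TZVP//B3LYP-D3(BJ)/def2-SVP in the gas phase. Seen as a shift, going from electronic energy to electronic energy with zero-point energy at B3LYP-D3(BJ)/def2-SVP in the gas phase raises the barrier, counted from the separated molecules, by 1.4 kcal/mol.

Where does enthalpy place the saddle point? The answer is a barrier of 22.6 kcal/mol in enthalpy above the separated molecules at ωB97M-V/def2-TZVP//B3LYP-D3(BJ)/def2-SVP in the gas phase. As a shift, going from electronic energy to enthalpy at B3LYP-D3(BJ)/def2-SVP in the gas phase moves the barrier, counted from the separated molecules, by 0.6 kcal/mol, which counts as about the same.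

And free energy? Here the step shows a barrier of 36.3 kcal/mol in free energy (harmonic, 1 atm) above the separated molecules at ωB97M-V/def2-TZVP//B3LYP-D3(BJ)/def2-SVP in the gas phase. As a shift, going from electronic energy to free energy (harmonic, 1 atm) at B3LYP-D3(BJ)/def2-SVP in the gas phase raises the barrier, counted from the separated molecules, by 14.3 kcal/mol.

What does the treatment of the low modes do? With them handled after Grimme, the step has a barrier of 36.5 kcal/mol in free energy (low modes after Grimme, 1 atm) above the separated molecules at ωB97M-V/def2-TZVP//B3LYP-D3(BJ)/def2-SVP in the gas phase.

The standard state is the next thing to settle. On the harmonic treatment, the change of standard state leads to a barrier of 34.4 kcal/mol in free energy (harmonic, 1 M) above the separated molecules at ωB97M-V/def2-TZVP//B3LYP-D3(BJ)/def2-SVP in the gas phase. With the low modes after Grimme, the same change leads to a barrier of 34.6 kcal/mol in free energy (low modes after Grimme, 1 M) above the separated molecules at ωB97M-V/def2-TZVP//B3LYP-D3(BJ)/def2-SVP in the gas phase.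

From where is the count made? The two partners can also be taken as a pair that has already met. For that pair the step has a barrier of 27.4 kcal/mol in electronic energy above the complex of the two partners at ωB97M-V/def2-TZVP//B3LYP-D3(BJ)/def2-SVP in the gas phase. In the treatment after Grimme, the same zero yields a barrier of 29.5 kcal/mol in free energy (low modes after Grimme, 1 atm) above the complex of the two partners at ωB97M-V/def2-TZVP//B3LYP-D3(BJ)/def2-SVP in the gas phase.

How far apart do the two zeros lie? Counted from the complex of the two partners the barrier in electronic energy at B3LYP-D3(BJ)/def2-SVP in the gas phase is 7.3 kcal/mol higher than counted from the separated molecules. The depth of the complex is no sharp number here: in a double-zeta basis close partners borrow each other's basis functions, and that lowers both the complex and the transition state by a few kcal/mol against the separated molecules.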